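A review of this case can open with the frontier orbital energies of the two molecules in `[CH:2]#[N+:3][S-:9].[CH2:4]=[O:7]>>[CH:2]1=[N:3][S:9][O:7][CH2:4]1`. Partner A is `[CH:2]#[N+:3][S-:9]`, which bears C2, N3 and S9, and partner B is `[CH2:4]=[O:7]`, which bears C4 and O7. For partner A the calculation places the HOMO of partner A at -6.3 eV at B3LYP-D3(BJ)/def2-SVP and the LUMO of partner A at -0.7 eV at B3LYP-D3(BJ)/def2-SVP. Partner B has the HOMO of partner B at -7.4 eV at B3LYP-D3(BJ)/def2-SVP and the LUMO of partner B at -1.3 eV at B3LYP-D3(BJ)/def2-SVP. As drawn, from left to right, this step is a 1,3-dipolar cycloaddition of a nitrile sulfide to a carbonyl group. This way round is computed here as a rival to the other one; whether partners of these two kinds take it in an experiment is not said here.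

The drawing sets out what has to change. Two bonds form, C2-C4 and S9-O7, and the atoms C2, N3, S9, O7 and C4 close a five-membered ring. C4-O7 drops to a single bond, and C2-N3 is drawn triple on the left and double on the right. Partner A carries a formal positive charge on N3 and a formal negative charge on S9. C2 bears one hydrogen, C4 bears two, and no further group sits on any reacting atom. Several questions are open. Does an intermediate lie on the path? How long are the new bonds at the transition state? Which partner gives up electrons? How high is the barrier?

On the first question, the path runs in one stage. The optimised transition state, with a single imaginary frequency of 425i cm-1, has C2-C4 at 1.99 Å and S9-O7 at 2.54 Å at the transition state. For comparison, the finished ring has C2-C4 measuring 1.52 Å at the product end of the path and S9-O7 measuring 1.73 Å.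

How far has each bond come? The bond orders are of Wiberg's kind, in the IAO basis and the charges are IAO charges, at B3LYP-D3(BJ)/def2-SVP. The saddle structure carries a bond order of 0.43 for C2-C4 at the transition state and a bond order of 0.25 for S9-O7. The two bonds that are drawn as multiple on the left have a bond order of 2.09 for C2-N3 and a bond order of 1.59 for C4-O7. On average the two forming bonds stand at 36% of their change in bond order, and this is an early transition state.

Which way does charge move? Partner A has given up 0.19 e of charge at the transition state, and partner B has taken up 0.19 e of charge at the transition state. The sulfur end of partner A shows a charge of -0.02 e on S9 at the reactant end of the path and a charge of 0.23 e on S9 at the transition state. Returning to the orbitals, the gap from the HOMO of partner A to the LUMO of partner B at B3LYP-D3(BJ)/def2-SVP, 5.0 eV, is smaller than the gap from the HOMO of partner B to the LUMO of partner A at B3LYP-D3(BJ)/def2-SVP, 6.7 eV.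

What remains is the energy of the step. Here energies are given in electronic energy at ωB97M-V/def2-TZVP//B3LYP-D3(BJ)/def2-SVP in the gas phase, unless something else is named, and a barrier is counted from the separated molecules. The calculation gives a barrier in electronic energy above the separated molecules at ωB97M-V/def2-TZVP//B3LYP-D3(BJ)/def2-SVP in the gas phase that comes to 14.3 kcal/mol. The step closes with a reaction energy of -32.3 kcal/mol in electronic energy between the separate, relaxed molecules of the two sides at ωB97M-V/def2-TZVP//B3LYP-D3(BJ)/def2-SVP in the gas phase.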